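`c1ccc(-c2noc(-c3scc[c:3]3[I:2])n2)cc1.[Cu:4]<-1(<-[NH:5](CC[NH]1C)C)[N:1]1C(CCC1)=[O:6]`

The organic partner is an iodothiophene, bound to iodine I2 through its ring carbon C3. The neighbouring ring carbon, which is also bonded to the thiophene sulfur, carries an oxadiazole ring, and that ring ends in a phenyl group. The whole step is drawn here: `c1ccc(-c2noc(-c3scc[c:3]3[I:2])n2)cc1.[Cu:4]<-1(<-[NH:5](CC[NH]1C)C)[N:1]1C(CCC1)=[O:6]>>[Cu:4]<-1(<-[NH](C)CC[NH:5]1C)([N:1]1CCCC1=[O:6])([I:2])[c:3]1c(scc1)-c1onc(n1)-c1ccccc1`

The change drawn is an oxidative addition of an aryl halide to a neutral copper complex. The two drawn molecules make up a single complex at the start. The origin of energies and structures is OrbMol v2, a neural network potential.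

Next, an exam answer reads what sits on the metal. At the start Cu4 carries dimethylethylenediamine and a deprotonated pyrrolidinone. The diamine holds Cu4 through both of its nitrogens, and one of these carries H5. The pyrrolidinone holds Cu4 through its ring nitrogen N1, and O6 is its carbonyl oxygen. Arrows in the drawing mark ligands that give both electrons of the bond.

The answer then turns to the atoms that move. In the drawing Cu4-C3 and Cu4-I2 form, and C3-I2 breaks. The phenyl group and the oxadiazole ring keep their bonds in both drawings, as do the thiophene ring atoms. At the start the aryl halide lies beside the complex and is not bound to Cu4, so the barrier holds its whole approach. The complex was taken as a singlet throughout.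

The drawing leaves several questions open. How far has C3-I2 stretched at the saddle point? Has Cu4 already reached both C3 and I2 by then? Does the angle at the metal open as the iodine leaves carbon? Does H5 stay near O6 during the step? What does the step cost?

Take the breaking bond first. C3-I2 is 2.07 Å before the step, 2.34 Å at the transition state and 3.00 Å after the step. Now read the new contacts on the metal. Cu4-C3 is 2.04 Å at the transition state and 1.89 Å after the step. Cu4-I2 passes from 2.54 Å in the transition structure to 2.50 Å after the step. The angles at Cu4 give the arrangement around the metal. At the transition state the angle C3-Cu4-I2 is 60°, after the step 85°. The angle N1-Cu4-C3 runs from 92° at the saddle to 84° after the step. The pyrrolidinone stays on Cu4 in both drawings. At the transition state Cu4-N1 is 2.00 Å, after the step 1.92 Å. One last pair of atoms links the ligands, H5 on the diamine and O6 on the pyrrolidinone. Before the step H5···O6 is 2.3 Å, at the saddle point 1.8 Å, after the step 1.9 Å.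

The last question concerns the energies. OrbMol v2 was fitted to ωB97M-V/def2-TZVPD, and a small network trained at that level on similar steps corrected its electronic energies. The answer now reads the cost of the step. Energies are gas-phase electronic energy, measured from the starting form, where nothing else is named. The step has an 11.5 kcal/mol barrier in electronic energy. A single arrangement and conformer of the partners was followed, and a lower one may exist. The second minimum sits 6.7 kcal/mol above the first in electronic energy. The electronic energies hold no zero-point energy. The same saddle point carries a free energy barrier of 10.2 kcal/mol at 298 K and one atmosphere (low modes treated after Grimme). Thermal terms stem from the potential without the correction. In free energy at 298 K, the end minus the start is 5.4 kcal/mol. The remaining steps of the cycle were not calculated. One nitrogen of the chelating ligand is held only loosely by copper once this step has ended.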